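Reactant end of the path, no bond changed yet: two separate molecules, the methyl-substituted pyrone and the ethynylpyridine, and the whole step as drawn is `C[c:9]1[cH:5][cH:8]c(=O)o[cH:2]1.c1ccc([C:4]#[CH:6])nc1>>C[C:9]1=[CH:5][C@H:8]2C(=O)O[C@@H:2]1[CH:6]=[C:4]2c1ccccn1`. The step drawn here, read from left to right, is a Diels-Alder reaction of a 2-pyrone with an alkyne.

Pyrone to begin with. It is a six-membered ring of five carbons and one oxygen. Walking round it: the ring oxygen, then C2, C9, C5, C8, then the carbonyl carbon, which closes back to the ring oxygen. Written with alternating bonds, the ring has C9-C2 and C8-C5 as its carbon-carbon double bonds, and C5-C9 as the single bond between them. The reacting stretch is the four carbons C2, C9, C5 and C8, with C2 and C8 as its two ends.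

What each of these atoms bears, as drawn. C2 carries one hydrogen and is bonded directly to the ring oxygen. C8 carries one hydrogen and is bonded directly to the carbonyl carbon. C9 carries the methyl group and is the neighbour of C2. C5 carries a hydrogen.

Now the alkyne. C4 and C6 are joined by the triple bond. C6 is the terminal carbon and carries a hydrogen. C4 carries the pyridine ring, attached through the ring carbon next to the pyridine nitrogen, which puts that nitrogen two bonds away from C4.

Bond changes, as drawn. Two bonds form: C8-C4 and C2-C6. The pyridine-bearing alkyne carbon therefore joins the pyrone carbon next to the carbonyl, and the terminal alkyne carbon joins the pyrone carbon next to the ring oxygen. No bond breaks. C5-C9 rises to a double bond. C8-C5 drops to a single bond, and so does C9-C2. C4-C6 goes from triple to double.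

Product end. C8 and C2 are now the two bridgeheads of a bicyclic lactone, each still carrying its hydrogen, and three bridges link them: C5 and C9, joined by the double bond, with the methyl group on C9; C4 and C6, joined by a double bond, with the pyridine ring on C4; and the carbonyl carbon with the ring oxygen. The pyridine ring and the methyl group come through unchanged.

How far a bond has come means the share that it has made of its change in Wiberg bond order between the path's two ends; energies are electronic, at B3LYP-D3(BJ)/def2-SVP, in the gas phase, counted from the complex of the two partners. 26.0 kcal/mol up to the saddle point, -32.0 kcal/mol from end to end of the path. The saddle point has C8-C4 at 2.60 Å (bond order 0.19) and C2-C6 at 1.98 Å (bond order 0.47). The 157 steps of its class, computed alike, have a median of 33% for how far the two forming bonds have come at the saddle point, and eight of ten lie between 31% and 35%; here it is 33% on the mean: this step lies inside that span. Cut in two at their median reaction energy, -31.9 kcal/mol, these steps part so: the more downhill half has its saddle points at a median of 32%, the other half at 34%: in this class the bonds have come less far at the saddle points of the more downhill steps; this step is of the more downhill half. Three classes computed alike, in the order of their median reaction energies, each with that median and with the median of how far the bonds have come at its saddle points: 47 steps of the kind a 1,3-dipolar cycloaddition of a nitrile imine to a nitrile: -78.0 kcal/mol, 17%; this step's own class, 157 steps: -31.9 kcal/mol, 33%; 50 steps of the kind a 1,2-shift of silicon from carbon to oxygen in an acylsilane: +32.5 kcal/mol, 56%. In this step's class the bonds have come within 2 points of the class's median in eight of ten or more of the steps: so much to allow for on a next step of the class; less far the more downhill that next step is.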